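`C[c:5]1[n:3][n:1][cH:6][n:11][n:4]1.COC(=O)[C:8](OC(C)=O)=[CH2:2]>>COC(=O)[C@@:8]1(OC(C)=O)[C@@H:6]2[N:1]=[N:3][C@@:5](C)([N:4]=[N:11]2)[CH2:2]1`

`C[c:5]1[n:3][n:1][cH:6][n:11][n:4]1.COC[C:8](C(=O)OC)=[CH2:2]>>COC[C@:8]1(C(=O)OC)[C@H:6]2[N:1]=[N:3][C@:5](C)([N:4]=[N:11]2)[CH2:2]1`

The pair shown is made of two reactions of a single class: each time, from left to right as drawn, a Diels-Alder reaction of an azine with an alkene or allene.

One change separates the two drawings: the acetoxy member has an acetoxy group on C8, and the methoxymethyl member has a methoxymethyl group on that atom. Note for later: the acetoxy group is attached to C8 through its oxygen, the methoxymethyl group through its methylene carbon.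

Left-hand side, both members: two separate molecules. One is a six-membered ring of four nitrogens and two carbons, running C5, N3, N1, C6, N11, N4, with a methyl group on C5 and a hydrogen on C6. The other is an alkene, with a bare methylene end at C2 and, at C8, a methyl ester group plus the varied group.

Right-hand side, both members: one bicyclic molecule. C5 and C6 are the bridgeheads, linked by three two-atom bridges: N3-N1, N4-N11 and C2-C8.

Two bonds form, C5-C2 and C6-C8. C2-C8 drops to a single bond. C5-N3, C5-N4, N1-C6 and N11-C6 are single bonds on the right. N3-N1 and N4-N11 are double bonds there.

The varied group sits directly on C8 on both sides, so it is on an atom whose bonds change: an alkene carbon on the left, a ring carbon bonded to C6 on the right.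

Either member's reaction energy is a difference between the separate, relaxed molecules of the two sides: right-hand side less left-hand side; only the kind of energy changes; level and medium stay B3LYP-D3(BJ)/def2-SVP and the gas phase; lower means further towards the negative; at 1.0 kcal/mol or less apart, two reaction energies are too close to call; neither kind of energy has structures of its own: structures and harmonic frequencies are those of B3LYP-D3(BJ)/def2-SVP; the zero-point-corrected energy of a molecule is its electronic energy together with what its harmonic vibrations hold at absolute zero.

The acetoxy member has a reaction energy of -20.2 kcal/mol in electronic energy, the methoxymethyl member one of -21.4 kcal/mol; the methoxymethyl member's reaction energy is the lower of the two, by 1.2 kcal/mol.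

Taken in the zero-point-corrected energy, the reaction energy is -16.4 kcal/mol in the acetoxy member's case and -17.3 kcal/mol in the methoxymethyl member's: too close to call, the difference being 0.9 kcal/mol.

The difference, the methoxymethyl member's reaction energy less the acetoxy member's, is what a formal exchange would cost or give: the methoxymethyl member's reaction forwards together with the acetoxy member's backwards.

The acetoxy member's reaction energy shifts by +3.8 kcal/mol between electronic energy and the zero-point-corrected energy; the methoxymethyl member's shifts by +4.1 kcal/mol; with its sign, the difference is -1.2 kcal/mol before and -0.9 kcal/mol after the change, 0.3 kcal/mol apart.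

In this class, where 319 pairs of 277 reactions are counted, one reaction energy shifts by 4.3 kcal/mol and a pair's difference by 0.3 kcal/mol (median sizes); in eight pairs out of ten the difference changes by 0.6 kcal/mol at most; ranking is possible in electronic energy for 233 pairs: in the zero-point-corrected energy the ranking comes out the same in 214, opposite in none, too close to call in 19; the pairs counted for the class include this pair.

If a pair is a new one of this class, the difference in electronic energy is kept as the estimate in the zero-point-corrected energy, with 0.6 kcal/mol either way covering eight cases out of ten; of the 233 ranked pairs the ranking survives in 214; single reaction energies are shifted at least twice as much, 4.3 kcal/mol against 0.3 kcal/mol in the median; the accuracy of the harmonic treatment is not what these counts test.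

For this pair the rule is off by 0.3 kcal/mol, a miss within the 0.6 kcal/mol that covers eight pairs in ten; the ranking that can be given in electronic energy, with the methoxymethyl member lower, is too close to call in the zero-point-corrected energy.

How often such an estimate holds was counted on some computed cases of the class; for further cases it may hold less often.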